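I start with the drawing: `CCOC(=O)C[C:8](CC(=O)OCC)=[O+:6][O-:5]>>CCOC(=O)C[C:8]1(CC(=O)OCC)[O:6][O:5]1`. C8 carries two methylene groups, and each methylene carries an ester group. Neither ester touches C8 directly. C8 is joined to O6 by a double bond, and O6 is joined to O5. O6 bears the formal positive charge and O5 the formal negative one.

As drawn, from left to right, this step is a closure of a carbonyl oxide to a dioxirane.

I list the changes. C8-O5 forms. C8-O6 drops to a single bond. The product carries a three-membered ring, and its two formal charges are gone. That settles the bond list, and I move on.

What can the structures alone suggest? The forecaster reasoned that each methylene would leave the ester groups only an inductive effect on C8. It expected them to make C8 a somewhat better target for the incoming oxygen. The forecaster thought that the two carbon substituents would raise the barrier because the planar carbon would have to pyramidalize. It expected a barrier like that of other carbonyl oxides with two alkyl groups, perhaps a little lower from the esters. The forecaster expected the forming distance to lie beyond a normal carbon-oxygen single bond and inside a non-bonded contact. It reasoned that the short peroxide bond would limit how long that distance could be.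

Now I go to the saddle point. The path has a single stage, and the optimised structure has a single imaginary frequency of 437i cm-1. The bond orders are of Wiberg's kind, in the IAO basis and the charges are IAO charges, at B3LYP-D3(BJ)/def2-SVP. I take the distance now. The calculation has C8-O5 measuring 2.02 Å at the transition state, and the ring closes with C8-O5 measuring 1.39 Å at the product end of the path. On that distance, the blind forecast of 1.95 Å for C8-O5 at the transition state was 0.07 Å too short, which counts as a hit.

How far has the new bond come? C8-O5 has made 10% of its change in bond order, with a bond order of 0.36 for C8-O5. The other bond stands at a bond order of 1.34 for C8-O6. I can place the saddle point now: this is an early transition state.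

Next I ask how high the climb is. What follows is electronic energy at B3LYP-D3(BJ)/def2-TZVP on geometries from B3LYP-D3(BJ)/def2-SVP in the gas phase wherever nothing else is named, with each barrier counted from the reactant at its lowest located minimum. The climb comes out as a barrier of 21.5 kcal/mol in electronic energy above the reactant at its lowest located minimum at B3LYP-D3(BJ)/def2-TZVP//B3LYP-D3(BJ)/def2-SVP in the gas phase. The blind forecast of 20.0 kcal/mol for the barrier in electronic energy above the reactant at its lowest located minimum at B3LYP-D3(BJ)/def2-TZVP//B3LYP-D3(BJ)/def2-SVP in the gas phase was 1.5 kcal/mol too low, which counts as a hit.

Where does the step end? I finish at the dioxirane, with a -17.4 kcal/mol reaction energy in electronic energy between the separate, relaxed molecules of the two sides at B3LYP-D3(BJ)/def2-TZVP//B3LYP-D3(BJ)/def2-SVP in the gas phase.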